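`C[SiH:7](C)[O:5]/[CH:1]=[CH:3]\[CH:9]=[N:2]\C1CC1`

Let me look at the ends of the chain. O5 carries a dimethylsilyl group: Si7 holds two methyl groups and one hydrogen. O5 sits on C1, and C1 is double-bonded to C3. C3 is joined to C9, C9 is double-bonded to N2, and N2 bears a cyclopropyl group. So the silicon has an oxygen neighbour at one end of the chain and a nitrogen at the other end.

I write the step down: `C[SiH:7](C)[O:5]/[CH:1]=[CH:3]\[CH:9]=[N:2]\C1CC1>>C[SiH:7](C)[N:2](C1CC1)/[CH:9]=[CH:3]\[CH:1]=[O:5]`. 

As drawn, from left to right, this step is a 1,5-shift of a silyl group from oxygen to nitrogen.

I count the changes. N2-Si7 forms and O5-Si7 breaks. C9-C3 rises to a double bond, and so does C1-O5. N2-C9 drops to a single bond, and so does C3-C1.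

Now the geometry. The saddle point and the minima on both sides were optimised at B3LYP-D3(BJ)/def2-SVP. Every other level here is a single point on those same geometries. How high is the barrier? How far does its number differ from one level to the next? What becomes of the reaction energy? Unless something else is named, an energy here is an electronic energy at B3LYP-D3(BJ)/def2-SVP in the gas phase, and a barrier is counted from the reactant at its lowest located minimum.

I take the shifts now, one basis set after another. I begin with this one: set against B3LYP-D3(BJ)/def2-SVP, ωB97X-D/def2-SVP//B3LYP-D3(BJ)/def2-SVP moves the barrier, counted from the reactant at its lowest located minimum, by 0.2 kcal/mol, which counts as about the same, both in electronic energy in the gas phase. Now a second basis set: set against B3LYP-D3(BJ)/def2-SVP, ωB97X-D/def2-TZVP//B3LYP-D3(BJ)/def2-SVP raises the barrier, counted from the reactant at its lowest located minimum, by 3.3 kcal/mol, both in electronic energy in the gas phase. Now a third: set against B3LYP-D3(BJ)/def2-SVP, ωB97X-D/6-311+G(d,p)//B3LYP-D3(BJ)/def2-SVP raises the barrier, counted from the reactant at its lowest located minimum, by 2.3 kcal/mol, both in electronic energy in the gas phase. Last comes the remaining level: set against B3LYP-D3(BJ)/def2-SVP, ωB97M-V/def2-TZVP//B3LYP-D3(BJ)/def2-SVP raises the barrier, counted from the reactant at its lowest located minimum, by 2.0 kcal/mol, both in electronic energy in the gas phase.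

Now the barriers themselves, in that same order, with the geometry's own level at the head. The step has a barrier in electronic energy above the reactant at its lowest located minimum at B3LYP-D3(BJ)/def2-SVP in the gas phase that comes to 6.0 kcal/mol. Beside it I write a barrier in electronic energy above the reactant at its lowest located minimum at ωB97X-D/def2-SVP//B3LYP-D3(BJ)/def2-SVP in the gas phase that comes to 5.8 kcal/mol. Next I note a barrier in electronic energy above the reactant at its lowest located minimum at ωB97X-D/def2-TZVP//B3LYP-D3(BJ)/def2-SVP in the gas phase that comes to 9.4 kcal/mol. Then I write down a barrier in electronic energy above the reactant at its lowest located minimum at ωB97X-D/6-311+G(d,p)//B3LYP-D3(BJ)/def2-SVP in the gas phase that comes to 8.3 kcal/mol. The last entry is a barrier in electronic energy above the reactant at its lowest located minimum at ωB97M-V/def2-TZVP//B3LYP-D3(BJ)/def2-SVP in the gas phase that comes to 8.0 kcal/mol.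

One question is left: how do the two sides of the step stand against each other at each level? I keep the same order. The step has a -0.3 kcal/mol reaction energy in electronic energy between the separate, relaxed molecules of the two sides at B3LYP-D3(BJ)/def2-SVP in the gas phase. Beside it I write a -1.1 kcal/mol reaction energy in electronic energy between the separate, relaxed molecules of the two sides at ωB97X-D/def2-SVP//B3LYP-D3(BJ)/def2-SVP in the gas phase. Next I note a 3.1 kcal/mol reaction energy in electronic energy between the separate, relaxed molecules of the two sides at ωB97X-D/def2-TZVP//B3LYP-D3(BJ)/def2-SVP in the gas phase. Then I write down a -0.1 kcal/mol reaction energy in electronic energy between the separate, relaxed molecules of the two sides at ωB97X-D/6-311+G(d,p)//B3LYP-D3(BJ)/def2-SVP in the gas phase. The last entry is a 2.6 kcal/mol reaction energy in electronic energy between the separate, relaxed molecules of the two sides at ωB97M-V/def2-TZVP//B3LYP-D3(BJ)/def2-SVP in the gas phase.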